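Which bonds have to be made and broken in `CC(=O)[C:2]1=[CH:6][CH2:9]O[CH2:5]1>>CC(=O)[c:2]1[cH:6][cH:9]o[cH:5]1.[H][H]`? As drawn, from left to right, this step is a loss of dihydrogen from a five-membered ring (a 1,4-elimination across the ring). You make one new bond, H9-H5, and you break two, H9-C9 and C5-H5. What do you start from? The reactant `CC(=O)[C:2]1=[CH:6][CH2:9]O[CH2:5]1` is a dihydrofuran: a five-membered ring of four carbons and one oxygen, with an acetyl group on C2 and a double bond between C2 and C6. The ring oxygen joins C5 and C9, and each of these two carbons carries two hydrogens as drawn, H5 on C5 and H9 on C9 among them. What do you end with? You get two molecules: the furan `CC(=O)[c:2]1[cH:6][cH:9]o[cH:5]1`, with the acetyl group on C2, and dihydrogen `[H][H]`. What happens to the ring bonds? C9-C6 and C2-C5 each rise to a double bond, and C6-C2 drops to a single bond. One set of geometries, optimised at B3LYP-D3(BJ)/def2-SVP, serves both levels; electronic energies in the gas phase are used throughout; a reaction energy is the difference between the separate, relaxed molecules of the two sides. From B3LYP/def2-SVP to B3LYP-D3(BJ)/def2-SVP this step's reaction energy goes from 10.9 kcal/mol to 12.3 kcal/mol; the shift is +1.4 kcal/mol. For this class (210 counted steps), the median shift is +1.7 kcal/mol and eight of ten fall between +1.4 kcal/mol and +2.1 kcal/mol; this step is among those counted and lies at the lower end of that span. With a further step of this class in hand, its reaction energy at B3LYP/def2-SVP plus 1.7 kcal/mol stands for the one at B3LYP-D3(BJ)/def2-SVP; the margin is 0.4 kcal/mol (how far the span above reaches from its median); such a margin covers the move from one level to the other and says nothing of the error left at the second. On this step: 10.9 kcal/mol plus 1.7 kcal/mol gives 12.6 kcal/mol; at B3LYP-D3(BJ)/def2-SVP the calculation gives 12.3 kcal/mol, a gap of 0.3 kcal/mol, inside the margin.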